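`[H]/N=[C:2](\[C:1](N)=[C:9](C)C)[NH:5]C`

Bonds to work through, by label, N5-C9 and C1-C9, in this step: `[H]/N=[C:2](\[C:1](N)=[C:9](C)C)[NH:5]C>>[H]/N=[C:2]1\[C-:1](N)[C:9](C)(C)[N@@H+:5]1C`. A carbon-nitrogen bond forms and a carbon-carbon double bond becomes a single bond: this step and the other members of its class, steps that start from one molecule, taken from a public data set and computed anew, share this pattern of bonds. Of a structure only the changing bonds, and which of them have an atom in common, decide on membership; 10 non-hydrogen atoms is the largest member's size. Reactant, `[H]/N=[C:2](/[NH:5]C)[C:1](N)=[C:9](C)C`: a neutral open chain with no ring. C2 is the centre of it, with three neighbours: the imine nitrogen, doubly bonded and carrying its hydrogen; N5; and C1. N5 carries one hydrogen and a methyl group, so its two heavy-atom neighbours are C2 and the methyl carbon. C1 carries a primary amino group and is double-bonded to C9, and C9 ends the chain with two methyl groups. Along the chain, the path from N5 to C9 runs through C2 and C1, which puts N5 and C9 three bonds apart. Product, `[H]/N=[C:2]1\[C-:1](N)[C:9](C)(C)[N@@H+:5]1C`: N5-C9 forms and closes a four-membered ring of C1, C2, N5 and C9, and C1-C9 drops to a single bond. N5 now bears four bonds, to C2, C9, its methyl carbon and its hydrogen, and a formal positive charge. C1 bears its amino group and a formal negative charge. C9 is now a saturated ring carbon with two methyl groups. C2 carries the imine nitrogen as a group outside the ring. Counted from the minimum at the reactant end of the path: electronic energies, gas phase, geometries from B3LYP-D3(BJ)/def2-SVP throughout. At B3LYP-D3(BJ)/def2-SVP this step's barrier is 61.6 kcal/mol, at ωB97M-V/def2-TZVP 60.9 kcal/mol: a move by -0.7 kcal/mol. The class's own record, 96 steps computed alike: a median move of -0.5 kcal/mol, eight of ten from -3.4 kcal/mol to +2.8 kcal/mol: this step lies inside that span. A small median move, -0.5 kcal/mol: the allowance is what to mind; what carries over to a next step computed alike is the barrier at B3LYP-D3(BJ)/def2-SVP plus the class's median, with an allowance of 3.3 kcal/mol, as an estimate of the barrier at ωB97M-V/def2-TZVP: in the class itself that held for eight of ten or more of the steps. Left as it stands, this step's 61.6 kcal/mol at B3LYP-D3(BJ)/def2-SVP lies 0.7 kcal/mol from its barrier at ωB97M-V/def2-TZVP; adding the median gives 61.1 kcal/mol and leaves 0.2 kcal/mol: within the allowance. The 96 steps counted include this step.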